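Start with the drawing. `C[C@@H:9]1[N:3]=[N:4][CH2:2][CH:1]=[C:7]1C(F)(F)F` is a ring of six atoms that holds a nitrogen-nitrogen double bond and a carbon-carbon double bond. C9 carries a methyl group and one hydrogen, and it is bonded to N3. Its neighbour C7 carries the trifluoromethyl group and is joined by the double bond to C1. C2 is a methylene carbon, bonded to N4 and to C1. The second path is drawn from the mirror image, `C[C@H]1N=NCC=C1C(F)(F)F`, but either enantiomer can take either path.

The change itself is `C[C@@H:9]1[N:3]=[N:4][CH2:2][CH:1]=[C:7]1C(F)(F)F>>C/[CH:9]=[C:7](\C(F)(F)F)[CH:1]=[CH2:2].[N:3]#[N:4]`. Both paths involve the same bonds. C9-N3 breaks and C2-N4 breaks. N4-N3 becomes the triple bond of dinitrogen. C9-C7 rises to a double bond, C1-C2 rises to a double bond, and C7-C1 drops to a single bond. The fork lies in the geometry of the double bond between C9 and C7. On the Z-alkene path the product is `[CH2:2]=[CH:1]/[C:7](=[CH:9]/C)C(F)(F)F`, with the methyl group cis to the trifluoromethyl group. On the E-alkene path it is `[CH2:2]=[CH:1]/[C:7](=[CH:9]\C)C(F)(F)F`, with the methyl group trans to the trifluoromethyl group and cis to C1.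

The forecaster reasoned that loss of dinitrogen should be strongly downhill and that the transition state should be early. The forecaster reasoned that the arrangement at that point should be inherited largely from the reactant conformer. The forecaster expected a pseudoaxial methyl on C9 in the reactant's lowest conformer, clear of the trifluoromethyl fluorines. On the E-alkene path that methyl should point to the inside of the forming diene and meet only a hydrogen on C2. On the Z-alkene path it should come into a nearly eclipsed contact with the trifluoromethyl group as C9 flattens, and the forecaster thought that this would cost more. The forecaster expected that the E-alkene path would have the lower barrier, and it guessed a size for the gap between the two.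

Energies are given in electronic energy at ωB97M-V/def2-TZVP//B3LYP-D3(BJ)/def2-SVP in the gas phase, unless something else is named, and a barrier is counted from the reactant at its lowest located minimum. The blind forecast that the E-alkene path would have the lower barrier does not hold: the barrier in electronic energy above the reactant at its lowest located minimum at ωB97M-V/def2-TZVP//B3LYP-D3(BJ)/def2-SVP in the gas phase on the E-alkene path, 15.9 kcal/mol, is higher than that on the Z-alkene path, 11.5 kcal/mol. On the size of the gap, the blind forecast of 1.5 kcal/mol for the gap by which the E-alkene path would lie below the other, both barriers taken in electronic energy above the reactant at its lowest located minimum at ωB97M-V/def2-TZVP//B3LYP-D3(BJ)/def2-SVP in the gas phase, came out 5.9 kcal/mol too large.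

The Z-alkene path is favoured over the E-alkene path, of the paths computed, and the barrier in electronic energy above the reactant at its lowest located minimum at ωB97M-V/def2-TZVP//B3LYP-D3(BJ)/def2-SVP in the gas phase of the Z-alkene path lies 4.4 kcal/mol below that of the E-alkene path. Turning from the barriers to the products, the reaction energy in electronic energy between the separate, relaxed molecules of the two sides at ωB97M-V/def2-TZVP//B3LYP-D3(BJ)/def2-SVP in the gas phase on the E-alkene path, -35.4 kcal/mol, is lower than that on the Z-alkene path, -33.2 kcal/mol.

The two transition states can now be read through their bonds, and here bond orders are Wiberg bond orders in the IAO basis, at B3LYP-D3(BJ)/def2-SVP. Where the two paths meet, the two paths are about the same in the mean share of their change in bond order that the two breaking bonds have made and the share of its change in bond order that C9-N3 has made, all at the transition state. The difference lies with the other breaking bond, where the share of its change in bond order that C2-N4 has made at the Z-alkene transition state, 38%, is smaller than that at the E-alkene transition state, 46%. The balance between the two breaking bonds is the next thing to look at. The synchronicity at the E-alkene transition state, 0.90, is smaller than that at the Z-alkene transition state, 1.00. For the Z-alkene path in particular, at the Z-alkene transition state, C2-N4 and C9-N3 are about equally far along.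

One more look goes to the barriers at the level used for the geometries, where the barrier in electronic energy above the reactant at its lowest located minimum at B3LYP-D3(BJ)/def2-SVP in the gas phase on the E-alkene path, 12.5 kcal/mol, is higher than that on the Z-alkene path, 8.7 kcal/mol.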